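How far along its path does the saddle point of this step lie, and how does that place compare with other steps of its kind?

Let us begin at the reactant end of the path, before any bond has started to change. The reaction as drawn is `O=[C:3]=[CH:9]Br.COC(OC)[CH:5]=[O:7]>>COC(OC)[C@@H:5]1[C@H:9](Br)[C:3](=O)[O:7]1`. As drawn, from left to right, this step is a [2+2] cycloaddition of a ketene with a carbonyl compound to a beta-lactone.

At this end there are two separate molecules. The ketene is bromoketene, `O=[C:3]=[CH:9]Br`. Its carbon C3 has a double bond to an oxygen atom that carries no label, and a second double bond to C9. C9 is the outer carbon of the ketene, and it bears one bromine atom and one hydrogen atom. The carbonyl compound is an aldehyde, `COC(OC)[CH:5]=[O:7]`. Its carbonyl carbon, C5, has a double bond to O7 and bears one hydrogen atom. Next to C5 stands an unlabelled acetal carbon, which carries two methoxy groups and one hydrogen atom. O7 is bonded to C5 alone.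

Now compare the two ends of the path, bond by bond. C9-C5 forms, between the outer ketene carbon and the aldehyde carbon. C3-O7 forms, between the other ketene carbon and the aldehyde oxygen. Two further bonds change as well: C9-C3 drops to a single bond, and C5-O7 drops to a single bond. As drawn, no bond breaks outright, and every atom of both molecules stays in the one product.

That product is `COC(OC)[C@@H:5]1[C@H:9](Br)[C:3](=O)[O:7]1`, a ring of four atoms, running C3, C9, C5, O7 and back to C3. C3 keeps its unlabelled oxygen as a carbonyl group. C9 still bears its bromine and hydrogen atoms, and C5 still bears its hydrogen atom and the acetal carbon with both methoxy groups. The bromine atom and the acetal group therefore stand on neighbouring ring carbons, and the drawing fixes the configuration at both C5 and C9.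

One saddle point lies on the path between these two ends, and its position along that path is the question.

Counted from the complex of the two partners, the energies are electronic, at B3LYP-D3(BJ)/def2-SVP in the gas phase; how far a bond has come is measured by the share made of its change in Wiberg bond order from end to end of the path. 23.6 kcal/mol up to the saddle point, -28.8 kcal/mol from end to end of the path. At the saddle point C9-C5 measures 2.21 Å (bond order 0.31) and C3-O7 measures 1.91 Å (bond order 0.34). On the mean the two forming bonds have come 31% of their way at the saddle point; the 342 steps of its class computed alike show a median of 34%, eight of ten between 29% and 41%: this step lies inside that span. Up to a reaction energy of -30.7 kcal/mol, their median, these steps make up the more downhill half, with saddle points at a median of 32%; the other half at 36%: 4 points apart, the more downhill half the less far along, but step by step the tie is weak (a correlation of +0.33 between reaction energy and progress; under +0.50): in this class the two halves do not part clearly; this step is of the less downhill half. Three classes, computed alike and ordered by their median reaction energies, each with that median and, behind it, the median of how far the bonds have come at its saddle points: 45 steps of the kind an addition of a singlet carbene to an alkyne (a cyclopropene forms): -66.8 kcal/mol, 26%; this step's own class, 342 steps: -30.7 kcal/mol, 34%; 45 steps of the kind a loss of dihydrogen from a cyclohexa-1,4-diene to an arene: -3.4 kcal/mol, 47%. Eight of ten or more of the steps of this step's class keep within 7 points of its median; allow for as much on a next step of the class.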